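Shared ground: both paths start from the same pair, `C/[N+:8]([O-:2])=[CH:3]/C1CC1` and `COB(OC)[C:1]#[CH:7]`. In the molecule with the cyclopropyl ring, that ring hangs on C3, C3 is double-bonded to N8, and N8 carries a methyl group and O2, with a formal plus on nitrogen and a formal minus on oxygen. In the other molecule, C1 carries the boron with its two methoxy groups, and C7 is the bare alkyne end with one hydrogen. Both paths join C3 and O2, the two ends of the three-atom unit, to the two alkyne carbons, and both end in a five-membered ring holding O2, N8, C3, C7 and C1. Either way C3-N8 drops to a single bond, and C7-C1 ends as a double bond in the drawn product.

What differs is which alkyne carbon goes where. On the path with the substituted carbon at oxygen, `C/[N+:8]([O-:2])=[CH:3]/C1CC1.COB(OC)[C:1]#[CH:7]>>COB(OC)[C:1]1=[CH:7][C@@H:3](C2CC2)[N:8](C)[O:2]1`, C3-C7 forms and O2-C1 forms, giving `COB(OC)C1=C[C@@H](C2CC2)N(C)O1`. On the path with the substituted carbon at carbon, `C/[N+:8]([O-:2])=[CH:3]/C1CC1.COB(OC)[C:1]#[CH:7]>>COB(OC)[C:1]1=[CH:7][O:2][N:8](C)[C@H:3]1C1CC1`, C3-C1 forms and O2-C7 forms, giving `COB(OC)[C:1]1=[CH:7][O:2][N:8](C)[C@H:3]1C1CC1`. Worth keeping straight: C1 is the substituted carbon in both names.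

One convention for later: by bond order is meant the Wiberg bond order in the IAO basis, by charge the IAO charge, at B3LYP-D3(BJ)/def2-SVP.

So what is open? How far has each new bond come at the transition state, how are the charges spread over C1 and C7 there, how high is each barrier, and does one path stand clear of the other?

Start with the path with the substituted carbon at oxygen. The optimised saddle point has 1.97 Å for C3-C7 and 2.37 Å for O2-C1 at the transition state of the substituted carbon at oxygen path. Of the alkyne carbons, the calculation has C7 with a charge of -0.22 e and C1 with a charge of -0.11 e.

Now the other path, with the substituted carbon at carbon. Its saddle point has 2.29 Å for C3-C1 and 1.93 Å for O2-C7 at the transition state of the substituted carbon at carbon path. Of the alkyne carbons, the computed structure has C1 with a charge of -0.25 e and C7 with a charge of -0.11 e.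

Next, the heights. Energies are given in electronic energy at ωB97M-V/def2-TZVP//B3LYP-D3(BJ)/def2-SVP in the gas phase and a barrier is counted from the separated molecules, unless something else is named. For the two barriers, the barrier in electronic energy above the separated molecules at ωB97M-V/def2-TZVP//B3LYP-D3(BJ)/def2-SVP in the gas phase on the substituted carbon at carbon path, 9.1 kcal/mol, and that on the substituted carbon at oxygen path, 9.7 kcal/mol, are about the same.

Is there a verdict? The barrier in electronic energy above the separated molecules at ωB97M-V/def2-TZVP//B3LYP-D3(BJ)/def2-SVP in the gas phase of the substituted carbon at oxygen path and that of the substituted carbon at carbon path lie 0.6 kcal/mol apart, which counts as about the same. In the calculation, the substituted carbon at carbon path and the substituted carbon at oxygen path lie too close to name a winner.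

What sets the two transition states apart, then? Where do they sit along their paths? The transition state is early in both paths. How do the two new bonds compare on the path with the substituted carbon at oxygen? Here, at the transition state of the substituted carbon at oxygen path, O2-C1 is less advanced than C3-C7. And the atoms of the three-atom unit? The two paths are about the same in the charge on C3 and the charge on O2, all at the transition state. The difference to keep in view sits on the alkyne: the carbon heading for C3 is C7 on the path with the substituted carbon at oxygen and C1 on the other, and the charges noted for each saddle point are to be read with that pairing in mind.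

Then the products. The reaction energy in electronic energy between the separate, relaxed molecules of the two sides at ωB97M-V/def2-TZVP//B3LYP-D3(BJ)/def2-SVP in the gas phase on the substituted carbon at oxygen path, -43.5 kcal/mol, is higher than that on the substituted carbon at carbon path, -47.4 kcal/mol.

Last entry, to set beside the pair of barriers already noted: the barrier in electronic energy above the separated molecules at B3LYP-D3(BJ)/def2-SVP in the gas phase on the substituted carbon at carbon path, 4.7 kcal/mol, and that on the substituted carbon at oxygen path, 3.7 kcal/mol, are about the same.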